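At the reactant end of the path two separate molecules lie side by side. One is `C[C:9]#[N+:1][O-:3]`, a chain in which a methyl group is attached to C9, C9 is drawn with a triple bond to N1, and N1 carries a formal positive charge next to the formally negative O3. The other is `O=C1CC[CH:5]=[C:7]1Br`, a ring of five carbon atoms with a keto group, in which C5 bears a hydrogen atom, C7 bears the bromine atom, and C7 is also the neighbour of the carbonyl carbon. The product is `C[C:9]1=[N:1][O:3][C@@:7]2(Br)C(=O)CC[C@@H:5]12`. Comparison of the drawn structures shows what has to happen. C9-C5 forms and O3-C7 forms, so a second ring is fused onto the carbocycle along C5-C7. In the same step C9-N1 drops to a double bond and C5-C7 drops to a single bond. The reacting atoms C9, N1, O3, C7 and C5 make up a ring of five atoms at the transition state.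

The drawings leave several questions open. Where on the path does the energy reach its top, and how high is that top? How long are the two new bonds there? Do the carbon-carbon bond and the carbon-oxygen bond change together or one after the other?

Two conventions are needed to follow the path. For the energies, the level is B3LYP-D3(BJ)/def2-SVP in the gas phase and the energies are given in electronic energy, unless something else is named; a barrier is counted from the complex of the two partners. For the bonds, by bond order is meant the Wiberg bond order in the IAO basis, by charge the IAO charge.

The place to look at on the way up is the top of the profile, with attention to the two gaps that have to close between the partners. In the calculation, 28% into the stretch of the path in which the bonds change, the electronic energy at B3LYP-D3(BJ)/def2-SVP in the gas phase stands at 21.0 kcal/mol above the complex of the two partners; C9-C5 is 2.08 Å long (bond order 0.36), O3-C7 is 2.46 Å long (0.17). This point is the saddle point, and the climb to it comes out as a 21.0 kcal/mol barrier in electronic energy above the complex of the two partners at B3LYP-D3(BJ)/def2-SVP in the gas phase. A single-point energy on the same geometries yields a 24.4 kcal/mol barrier in electronic energy above the complex of the two partners at ωB97M-V/def2-TZVP//B3LYP-D3(BJ)/def2-SVP in the gas phase.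

Beyond the top the question is how each of the two contacts stands once the energy has passed back through that of the starting complex. The thing to compare there is the carbon end of the three-atom chain with its oxygen end. The computed path shows that 74% into the stretch of the path in which the bonds change, the electronic energy at B3LYP-D3(BJ)/def2-SVP in the gas phase stands at 2.1 kcal/mol below the complex of the two partners; C9-C5 is 1.56 Å long (bond order 0.92), O3-C7 is 1.97 Å long (0.57).

There remains the question of sequence for the two ring-closing bonds. Over the whole stretch, along the path C9-C5 changes before O3-C7.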